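Which bonds are made and broken in `C[Se@:1](=[O:9])[C:5](C)(C)[CH2:7]c1cccnc1>>C[Se:1][OH:9].C[C:5](C)=[CH:7]c1cccnc1`, and what sits at the reacting atoms? The step drawn here, read from left to right, is a selenoxide syn elimination. One bond forms, H7-O9, and two break, H7-C7 and C5-Se1. C7-C5 rises to a double bond, and Se1-O9 drops to a single bond. The reactant `C[Se@:1](=[O:9])[C:5](C)(C)[CH2:7]c1cccnc1` is a selenoxide: Se1 carries a methyl group, the doubly bonded O9 and C5, and it is drawn as a stereocentre. C5 carries two methyl groups besides Se1 and C7. C7 is a methylene carbon; it holds H7, a second hydrogen and a pyridine ring, joined through a ring carbon with one further carbon between it and the ring nitrogen. H7 passes from C7 to O9, and the one molecule becomes two. The selenenic acid `C[Se:1][OH:9]` has Se1 bonded to its methyl group and to O9, and O9 bonded to the former H7. The alkene `C[C:5](C)=[CH:7]c1cccnc1` has C5 with its two methyl groups at one end of the new double bond, and C7 with its remaining hydrogen and the pyridine ring at the other. Every structure stays as optimised in the gas phase; a solvent model changes the energy alone; barriers are told in electronic energy, at B3LYP-D3(BJ)/def2-SVP; barriers are heights above the reactant at its lowest located minimum. For this step the calculation gives a barrier of 16.8 kcal/mol in the gas phase and of 18.8 kcal/mol in a conductor-like polarizable continuum model of acetonitrile: the change of medium shifts the barrier by +2.0 kcal/mol. In the class as counted, 134 steps, the shifts centre on a median of +2.1 kcal/mol, with eight of ten inside +0.8 kcal/mol to +3.0 kcal/mol; this step, itself counted, lies within that span. If a further step of this class is in question, its barrier in the gas phase plus 2.1 kcal/mol stands for the one in the conductor-like model of acetonitrile, in most cases within 1.3 kcal/mol, the span's greatest distance from the median; what the margin covers is the shift's spread among the counted steps, not a model's error; at 1.3 kcal/mol the margin is over half of the median's 2.1 kcal/mol: the rule says which way the barrier shifts rather than how far. On the present step 16.8 kcal/mol plus 2.1 kcal/mol comes out at 18.9 kcal/mol; the calculation in the conductor-like model of acetonitrile gives 18.8 kcal/mol, a distance of 0.1 kcal/mol, inside the margin; without the 2.1 kcal/mol of the rule the gap is 2.0 kcal/mol.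

How often such an estimate holds was counted on some computed cases of the class; for further cases it may hold less often.

On the same geometries the more reliable ωB97M-V/def2-TZVP gives this step a gas-phase barrier of 26.0 kcal/mol.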